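The question is how high the barrier of the step `c1c2c(cc(c1)-c1[cH:3][cH:8][c:1](O)cc1F)[nH]nc2-c1ccc(N2CCNCC2)cc1.[C:9](F)(F)F>>C1[C:1](O)[C@H:8]([CH:3]=C(C=1F)c1ccc2c(n[nH]c2c1)-c1ccc(N2CCNCC2)cc1)[C:9](F)(F)F` stands and how long C8-C9 is at its transition state.

The forecaster pictured a strongly electrophilic radical meeting an electron-rich arene. As drawn, the step is an addition of a small carbon radical to a carbon of a six-membered aromatic ring. The ring bears the hydroxyl group on C1, and C8 is the ring carbon with one hydrogen between C1 and C3. C8-C9 forms as the one new bond, and C1-C8 and C8-C3 each drop to a single bond. The product is drawn with its radical centre at C1, and C8 keeps its hydrogen there.

The forecaster reasoned that the hydroxyl group would push electron density onto C8 and would favour attack at that carbon. It expected the developing radical to spread over C1, C3 and the fluorine-bearing carbon. It mistakenly thought the aryl substituent would add further delocalisation, but that group sits meta to C8, on a carbon onto which the radical does not spread. The forecaster thought the fluorine would have little direct effect on C8. The forecaster judged that the strong new carbon-carbon bond would more than repay what the ring would give up. The step should therefore be clearly exothermic, with an early transition state. The electronic barrier should be very small on this reasoning. The forecaster argued that the free energy barrier would come mainly from joining two separate species into one. It reasoned that this loss of translational and rotational freedom would be only partly offset by new soft modes and zero-point changes. The forecaster expected C8-C9 to remain long at the transition state, far from its final length.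

Now the calculation. Counting starts at the isolated molecules, in gas-phase free energy (low modes treated after Grimme, 298 K, 1 atm). Behind energies and structures stands the neural network potential OrbMol v2.

For this addition the computation yields a barrier that comes to 14.3 kcal/mol. The blind forecast of 11.0 kcal/mol for the barrier lay 3.3 kcal/mol too low. The overall step comes with a reaction energy of -9.3 kcal/mol between the isolated, relaxed molecules of the two sides. The path was followed from one initial conformer.

The geometry answers the second half of the question. The ring around C8 shows C1-C8 at 1.39 Å in the path's first minimum, beside C8-C3 at 1.38 Å at the reactant end of the path. Those two bonds then show C1-C8 of length 1.42 Å in the transition structure and C8-C3 at 1.41 Å in the transition structure. The same pair shows C1-C8 at 1.50 Å in the path's last minimum and C8-C3 at 1.50 Å at the product end. The new bond itself shows C8-C9 of length 1.53 Å at the product end of the path. Against that length stands C8-C9 at 2.19 Å in the transition state. The forecast of 2.32 Å for C8-C9 was 0.13 Å too long. The potential stands in for ωB97M-V/def2-TZVPD. The energy of the separated reactants was raised by four tenths of a kcal/mol, a shift fitted to DFT on related steps.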